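Question: what does "the barrier" mean for the ring cleavage `CC(C)[C@:9]1(C)[O:6][O:8][O:3][CH2:1]1>>[O:3]=[CH2:1].CC(C)/[C:9](C)=[O+:6]/[O-:8]`, and which numbers can be quoted for it?

Start from the structures as drawn. The reactant `CC(C)[C@@:9]1(C)[CH2:1][O:3][O:8][O:6]1` is a five-membered ring of two carbon atoms and three oxygen atoms. C9 bears a methyl group and an isopropyl group and is joined to O6. C1 is an unsubstituted methylene carbon joined to O3. O8 stands between O6 and O3. In this step C9-C1 breaks and O8-O3 breaks. C9-O6 rises to a double bond, and O3-C1 rises to a double bond. The fragments are formaldehyde, `C=O`, and the carbonyl oxide `C/C(=[O+]\[O-])C(C)C`.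

The forecaster reasoned that the two alkyl groups on C9 would stabilise the positive charge building on the carbonyl oxide carbon. It reasoned that a weak oxygen-oxygen bond in the ring should make the cleavage easy to start. The gain of a strong carbonyl double bond was expected to help, and the disubstituted carbonyl oxide should pull the barrier toward the bottom of the forecaster's usual range. The forecaster expected the reaction to release energy, since it thought that a ring with weak oxygen-oxygen linkages would be exchanged for a carbonyl double bond and a stabilised carbonyl oxide.

Now the convention: barriers are counted from the reactant at its lowest located minimum; unless something else is named they are given in electronic energy, in the gas phase, at ωB97M-V/def2-TZVP//B3LYP-D3(BJ)/def2-SVP. The calculation finds a 24.5 kcal/mol barrier in electronic energy above the reactant at its lowest located minimum at ωB97M-V/def2-TZVP//B3LYP-D3(BJ)/def2-SVP in the gas phase. On the height of the saddle point, the blind forecast of 15.0 kcal/mol for the barrier in electronic energy above the reactant at its lowest located minimum at ωB97M-V/def2-TZVP//B3LYP-D3(BJ)/def2-SVP in the gas phase lies 9.5 kcal/mol under the calculated value. For the balance between the two sides the computed value is a 1.5 kcal/mol reaction energy in electronic energy between the separate, relaxed molecules of the two sides at ωB97M-V/def2-TZVP//B3LYP-D3(BJ)/def2-SVP in the gas phase. The blind forecast of -12.0 kcal/mol for the reaction energy in electronic energy between the separate, relaxed molecules of the two sides at ωB97M-V/def2-TZVP//B3LYP-D3(BJ)/def2-SVP in the gas phase lies 13.5 kcal/mol under the calculated value.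

The same saddle point can be quoted in other kinds of energy. With the vibrations included, going from electronic energy to electronic energy with zero-point energy at B3LYP-D3(BJ)/def2-SVP in the gas phase lowers the barrier, counted from the reactant at its lowest located minimum, by 1.9 kcal/mol. Next comes a 22.8 kcal/mol barrier in enthalpy above the reactant at its lowest located minimum at ωB97M-V/def2-TZVP//B3LYP-D3(BJ)/def2-SVP in the gas phase. The step to free energy yields a 22.5 kcal/mol barrier in free energy (harmonic, 1 atm) above the reactant at its lowest located minimum at ωB97M-V/def2-TZVP//B3LYP-D3(BJ)/def2-SVP in the gas phase. The treatment of low modes after Grimme places each vibration's entropy between that of a harmonic oscillator and that of a free rotor, closer to the rotor the softer the vibration, while zero-point energy and enthalpy stay harmonic. With this treatment the molecule shows a 22.4 kcal/mol barrier in free energy (low modes after Grimme, 1 atm) above the reactant at its lowest located minimum at ωB97M-V/def2-TZVP//B3LYP-D3(BJ)/def2-SVP in the gas phase. Changing the standard state leads to a 22.4 kcal/mol barrier in free energy (low modes after Grimme, 1 M) above the reactant at its lowest located minimum at ωB97M-V/def2-TZVP//B3LYP-D3(BJ)/def2-SVP in the gas phase.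

One question remains: where does the climb begin? The path itself supplies a 24.5 kcal/mol barrier in electronic energy above the minimum at the reactant end of the path at ωB97M-V/def2-TZVP//B3LYP-D3(BJ)/def2-SVP in the gas phase. ωB97M-V/def2-TZVP puts the barriers of this class too high, and here B3LYP-D3(BJ)/def2-SVP happens to be the better guide: in the gas phase it gives this step an electronic barrier of 14.8 kcal/mol above the minimum at the reactant end of the path.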